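In `CC[N:7]=[N+:6]=[N-:8].c1ccc(C[C:9]#[CH:5])nc1>>CC[n:7]1[n:6][n:8][c:9](Cc2ccccn2)[cH:5]1`, N7-C5 and N8-C9 are the two bonds that form, and no atom leaves either molecule. One molecule is ethyl azide, a chain of three nitrogen atoms with an ethyl group on its end. N7 carries the ethyl group and is doubly bonded to the central N6, which bears a formal positive charge. N8, at the open end of the chain, is doubly bonded to N6 and bears a formal negative charge. The other molecule is a pyridine ring with a propargyl group on the ring carbon next to the ring nitrogen. A methylene group links that ring carbon to C9, and C9 is triply bonded to C5, the terminal carbon, which carries one hydrogen. The product holds a new five-membered ring of three nitrogen atoms and two carbon atoms. Each of the two former alkyne carbons now bears a ring nitrogen, the triple bond between them has become a ring bond, and the formal charges on N6 and N8 are gone.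

We have computed 37 reactions of this reaction's class ourselves and counted them into a card (a summary in numbers, counted over reactions of one class); as drawn, each of them is a 1,3-dipolar cycloaddition of an azide to an alkyne; without exception they pair an azide with a terminal alkyne; the card takes, of each reaction, the path that bonds the substituted carbon of the alkyne to the terminal nitrogen of the azide. From member to member of the card the group on the azide's nitrogen and the group on the methylene carbon beside a terminal triple bond change; as drawn they differ in nothing else. A barrier counts from the separated molecules; all energies are electronic, at ωB97M-V/def2-TZVP//B3LYP-D3(BJ)/def2-SVP in the gas phase. The card's median barrier is 19.4 kcal/mol, and eight of ten of its barriers lie between 17.6 kcal/mol and 20.5 kcal/mol. For a member left out, the estimate by the others' median lies 0.8 kcal/mol from its calculated barrier on the mean; it comes within two kcal/mol for 89% of the members. Estimated from the other members alone, this reaction's barrier is 19.4 kcal/mol. Computed for this reaction itself, the barrier is 20.1 kcal/mol. Of the card's barriers eight in ten fill a range, and this one lies inside it. The estimate came out 0.7 kcal/mol too low, a miss about as large as the card's mean error of 0.8 kcal/mol. At the saddle point, the card has N7-C5 between 2.15 Å and 2.21 Å in eight of ten reactions and estimates 2.18 Å; calculated: 2.16 Å; the card has N8-C9 between 2.17 Å and 2.24 Å in eight of ten reactions and estimates 2.20 Å; calculated: 2.21 Å. To within 0.03 Å the estimate makes the two forming bonds equally long, whereas the calculation has N8-C9 as the longer.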